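Put yourself in the forecaster's seat. What could it see? It had the two structures, the bonds that change, the level and the medium, and it knew what it was being asked: a barrier, the lengths of the changing bonds and the look of the transition state. What could it not see? Any number from the calculation. You get the same view now: `N#CC/[CH:9]=[CH:1]/[CH2:6][B:4](Cl)Cl>>N#CC[C@H:9]([CH:1]=[CH2:6])[B:4](Cl)Cl`.

The step drawn here, read from left to right, is a 1,3-borotropic shift of an allylboron compound.

Read the drawing with me. On the left, B4 carries two chlorines and is bonded to C6. C6 is joined to C1, and C1 is double-bonded to C9, which carries a cyanomethyl group. On the right, B4 is bonded to C9, and the double bond lies between C1 and C6. B4-C9 forms and B4-C6 breaks, while C6-C1 rises to a double bond and C1-C9 drops to a single bond.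

What would the forecaster make of that? It pictured a cyclic transition state with the boron partly bonded to C6 and C9 at once. The forecaster reasoned that the empty p orbital on boron would allow this bridging. The forecaster argued that the two chlorines would keep that orbital strongly acidic, and that this would lower the barrier. A partial bond should be longer than a normal carbon-boron single bond. The forecaster expected the bond to C9 to be a bit longer than the bond to C6. It judged that the cyclic arrangement would keep those two distances close and the transition state central.

Now turn to the calculation. How high is the climb? One convention comes before any energy: here the level is ωB97M-V/def2-TZVP//B3LYP-D3(BJ)/def2-SVP in the gas phase, energies are told in electronic energy and a barrier is measured from the minimum at the reactant end of the path, save where something else is named. For this step the calculation gives a barrier that comes to 22.0 kcal/mol above the minimum at the reactant end of the path, in electronic energy at ωB97M-V/def2-TZVP//B3LYP-D3(BJ)/def2-SVP in the gas phase. The blind forecast of 16.0 kcal/mol for the barrier in electronic energy above the minimum at the reactant end of the path at ωB97M-V/def2-TZVP//B3LYP-D3(BJ)/def2-SVP in the gas phase was 6.0 kcal/mol too low.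

What about the geometry? Take the bond that goes away. The optimised structures have B4-C6 at 1.57 Å at the reactant end of the path and B4-C6 at 1.80 Å at the transition state. The forecast of 2.18 Å for B4-C6 was 0.38 Å too long.

Now the bond that arrives. Here the computed structures give B4-C9 at 1.58 Å at the product end of the path and B4-C9 at 1.79 Å at the transition state. The forecast of 2.26 Å for B4-C9 was 0.47 Å too long. Side by side, B4-C9 at the transition state, 1.79 Å, and B4-C6, 1.80 Å, are about the same.

Next, look inside the bonds. Charges are IAO charges and bond orders are Wiberg bond orders in the IAO basis, at B3LYP-D3(BJ)/def2-SVP. The saddle point carries a bond order of 0.60 for B4-C9 at the transition state and a bond order of 0.60 for B4-C6. Along the carbon chain, the same structure has a bond order of 1.29 for C6-C1 and a bond order of 1.24 for C1-C9.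

And the charges? On boron you find 0.20 e on B4 at the reactant end of the path and 0.13 e on B4 at the transition state. The carbon that the boron leaves has -0.40 e on C6 at the reactant end of the path and -0.31 e on C6 at the transition state. The carbon that receives it has -0.13 e on C9 at the reactant end of the path and -0.17 e on C9 at the transition state.

How far have the two bonds come? B4-C9 has made 62% of its change in bond order, and B4-C6 has made 40% of its change in bond order. B4-C9 is further along than B4-C6 at the transition state. On average the two forming and breaking bonds stand at 51% of their change in bond order at the transition state, and the calculation adds a synchronicity of 0.79 at the transition state. The path has a single stage.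

And the look of the transition state? The blind forecast that the transition state would be central holds: the transition state is central.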